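I start with what is drawn: `[C@]1(C[C@:9](OCC(F)(F)F)([NH2+:10]CCC)[O-:3])(c2ccc(cc2)F)C[C@@H]2CC[C@@H](C2)C1.c1cc[c:11]([nH:7]c1)=[O:8]>>FC(CO[C@:9]([OH:3])([NH:10]CCC)C[C@]1(c2ccc(cc2)F)C[C@H]2CC[C@@H](C1)C2)(F)F.c1c[c:11]([n:7]cc1)[OH:8]`. C9 is the centre of the substrate, and it carries four groups. O3 bears a formal negative charge. N10 bears a formal positive charge, a propyl group and H10. The third group is a trifluoroethoxy group. The fourth is a methylene that links C9 to a ring carbon of a bicyclic skeleton, and that ring carbon also bears a fluorophenyl group. In the pyridone, N7 carries H7 and is bonded to C11, which carries O8.

I count the changes. Two bonds form: O3-H7 and H10-O8. Two bonds break: N10-H10 and N7-H7. As drawn, the step is a proton relay via 2-pyridone which converts a zwitterionic tetrahedral adduct into the neutral form.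

What should the structures lead to? The forecaster judged that the separated charges would put the reactant very high in energy. It reasoned that the alkoxide would be a strong base and the ammonium a strong acid. It expected neutralising the charges to release a great deal of energy. That gain should outweigh the cost of the tautomer change in the pyridone. It pictured the reactant minimum as a shallow well. It then judged the barrier from how shallow that well would be. It thought the alkoxide would pull hardest on its proton. It expected H7 to be further along than H10. The forecaster reasoned that H7 would lie slightly beyond the midpoint toward O3. It expected N7-H7 to be stretched.

Now I go to the numbers. The two bonds that break give me a reference: N10-H10 at 1.05 Å at the reactant end and N7-H7 at 1.05 Å at the path's start. The saddle point has 1.14 Å for O3-H7 and 1.42 Å for H10-O8 and 1.13 Å for N10-H10 and 1.36 Å for N7-H7 at the saddle. The forecast of 1.17 Å for O3-H7 proved 0.03 Å too long. The forecast of 1.33 Å for N7-H7 turned out 0.03 Å too short. I can state the comparisons plainly. N10-H10 at the saddle, 1.13 Å, is shorter than N7-H7, 1.36 Å. The two bonds that form give me the other reference: O3-H7 at 0.99 Å at the product end and H10-O8 at 1.00 Å in the path's last minimum.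

I want bond orders next, and the bond orders are Wiberg values, computed with GFN2-xTB. For the two bonds that form I read O3-H7 with a bond order of 0.52 at the saddle and H10-O8 with a bond order of 0.24. For the two that break I read N10-H10 with a bond order of 0.64 and N7-H7 with a bond order of 0.34. The two carbon-oxygen bonds come next, with O3-C9 with a bond order of 1.11 and O8-C11 with a bond order of 1.37.

What is the barrier? Numbers mean gas-phase electronic energy, measured from the path's first minimum, unless said otherwise; at the reactant end the molecules form one complex. The neural network potential OrbMol v2 supplied both energies and geometries. The computation finds a 5.1 kcal/mol barrier. The blind guess of 2.5 kcal/mol for the barrier proved 2.6 kcal/mol too low. Where does the step finish? I am left with a reaction energy that comes to -1.5 kcal/mol from start to end of the path, with the products together as one complex. At this level, and from complex to complex, the step releases less energy than the forecaster expected. The barrier belongs to one starting conformer. The potential was built to copy ωB97M-V in def2-TZVPD. The energy of the saddle point was lowered by three tenths of a kcal/mol, to match DFT on like steps.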